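`C[N+:4](=[CH2:7])[N-:3]C(=O)C(F)(F)F.C1CC1[CH:6]=[CH2:9]`

Start with the bonds to be made and broken, C7-C9, N3-C6, C7-N4 and C9-C6, in the reaction as drawn: `C[N+:4](=[CH2:7])[N-:3]C(=O)C(F)(F)F.C1CC1[CH:6]=[CH2:9]>>C[N:4]1[CH2:7][CH2:9][C@H:6](C2CC2)[N:3]1C(=O)C(F)(F)F`. As drawn, from left to right, this step is a 1,3-dipolar cycloaddition of an azomethine imine to an alkene. What does each molecule bring? In the azomethine imine `[CH2:7]=[N+:4](C)[N-:3]C(=O)C(F)(F)F`, N4 carries the positive formal charge and a methyl group, and a double bond joins it to the methylene carbon C7. Its neighbour N3 carries the negative formal charge and is bonded to a carbonyl carbon, which in turn bears a trifluoromethyl group. The alkene `[CH2:9]=[CH:6]C1CC1` has a terminal methylene carbon, C9, double-bonded to C6, and C6 carries one hydrogen and a cyclopropyl group. Which atoms meet? C7-C9 forms between the two methylene carbons, and N3-C6 forms between the negatively charged nitrogen and the carbon with the cyclopropyl group. C7-N4 drops to a single bond, and C9-C6 drops to a single bond. What do you have in the product `C[N:4]1[CH2:7][CH2:9][C@H:6](C2CC2)[N:3]1C(=O)C(F)(F)F`? You have a five-membered ring of N3, N4, C7, C9 and C6, and neither nitrogen carries a formal charge. C6 is now a stereocentre, bonded to N3, C9, the cyclopropyl group and one hydrogen. Nothing was optimised in a solvent model: the gas-phase geometries are kept, and the energy in such a model is computed on them as they are; each barrier stands above the separated molecules; the barriers told here are electronic energies, all at B3LYP-D3(BJ)/def2-SVP. This step's barrier is 3.5 kcal/mol in a conductor-like polarizable continuum model of acetonitrile and 3.1 kcal/mol in the SMD (solvation model based on density) continuum model of acetonitrile; the shift with the change of model is -0.4 kcal/mol. Across the 247 steps counted in this class, the median shift of the barrier is -0.7 kcal/mol; eight of ten lie between -1.2 kcal/mol and -0.4 kcal/mol; this step, itself counted, lies at the upper edge of that span. As for a further step of this class, its barrier in the conductor-like model of acetonitrile less 0.7 kcal/mol stands for the one in the SMD model of acetonitrile; the margin on that is 0.5 kcal/mol, the span's greatest distance from the median; the margin tells how well the one model's barrier can stand in for the other's, nothing on either model's accuracy; at 0.5 kcal/mol the margin is over half of the median's 0.7 kcal/mol: the rule says which way the barrier shifts rather than how far. Worked through for this step, 3.5 kcal/mol less 0.7 kcal/mol equals 2.8 kcal/mol; the calculation in the SMD model of acetonitrile gives 3.1 kcal/mol; the gap, 0.3 kcal/mol, lies inside the margin; without the 0.7 kcal/mol of the rule the gap is 0.4 kcal/mol.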